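`[N-:2]=[N+:4]=[O:3].COC(=O)[C:7](CO)=[CH2:5]`

Five atoms carry every change in this step: N2, N4 and O3 of `[N-:2]=[N+:4]=[O:3]`, and C5 and C7 of `COC(=O)[C:7](CO)=[CH2:5]`. At the saddle point these reacting atoms form a ring of five, with the ester carbonyl group s-trans to the C5-C7 double bond.

What has to happen to reach `COC(=O)[C@@:7]1(CO)[N:2]=[N:4][O:3][CH2:5]1`? O3 is the oxygen end of the three-atom partner, and C5 is the methylene end of the alkene. The O3-C5 bond forms. N2 is the nitrogen end, and C7 is the alkene carbon that bears both the ester group and the hydroxymethyl group. The N2-C7 bond forms as well. Inside the alkene, C5-C7 drops to a single bond, and O3-N4 drops to a single bond too. Two new bonds join two molecules into one ring, with C7 as a carbon holding four different neighbours.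

Where do the geometries come from? The saddle point and the minima on both sides were optimised at B3LYP-D3(BJ)/def2-SVP in the gas phase; each further level is a single point on those structures. How high is the climb from the two free molecules, and how does the number differ once the level is changed?

A convention comes before any energy: what follows is electronic energy at B3LYP-D3(BJ)/def2-SVP in the gas phase wherever nothing else is named, with each barrier counted from the separated molecules. For the level of the geometries themselves, the calculation finds a barrier of 23.1 kcal/mol in electronic energy above the separated molecules at B3LYP-D3(BJ)/def2-SVP in the gas phase. Across the whole step it yields a reaction energy of -5.4 kcal/mol in electronic energy between the separate, relaxed molecules of the two sides at B3LYP-D3(BJ)/def2-SVP in the gas phase.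

What does the other basis set under the unchanged functional give? The single points return a barrier of 21.2 kcal/mol in electronic energy above the separated molecules at B3LYP-D3(BJ)/6-31G(d)//B3LYP-D3(BJ)/def2-SVP in the gas phase. As for the shift, in electronic energy in the gas phase, the change from B3LYP-D3(BJ)/def2-SVP to B3LYP-D3(BJ)/6-31G(d)//B3LYP-D3(BJ)/def2-SVP lowers the barrier, counted from the separated molecules, by 2.0 kcal/mol. The two sides of the step are then separated by a reaction energy of -9.3 kcal/mol in electronic energy between the separate, relaxed molecules of the two sides at B3LYP-D3(BJ)/6-31G(d)//B3LYP-D3(BJ)/def2-SVP in the gas phase.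

What comes out when both functional and basis set are exchanged? Here the computed result is a barrier of 26.0 kcal/mol in electronic energy above the separated molecules at PBE0-D3(BJ)/def2-TZVP//B3LYP-D3(BJ)/def2-SVP in the gas phase. For the step as a whole there is a reaction energy of -7.6 kcal/mol in electronic energy between the separate, relaxed molecules of the two sides at PBE0-D3(BJ)/def2-TZVP//B3LYP-D3(BJ)/def2-SVP in the gas phase. Against the geometries' own level, in electronic energy in the gas phase, the change from B3LYP-D3(BJ)/def2-SVP to PBE0-D3(BJ)/def2-TZVP//B3LYP-D3(BJ)/def2-SVP raises the barrier, counted from the separated molecules, by 2.8 kcal/mol.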